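Reading the reacting atoms off the drawing: in `FC(F)(F)[C:1]#[N+:7][S-:6]` a trifluoromethyl group sits on the nitrile carbon C1, N7 carries a formal plus charge and the terminal S6 a formal minus charge; in `CO[C@H](C)[CH:5]=[O:4]` the aldehyde carbon C5 bears a methoxyethyl group, with the methoxy group on the stereocentre next to C5, and O4 is the carbonyl oxygen. The product side is `CO[C@H](C)[C@@H:5]1[C:1](C(F)(F)F)=[N:7][S:6][O:4]1`.

As drawn, from left to right, this step is a 1,3-dipolar cycloaddition of a nitrile sulfide to a carbonyl group. This way round is one of two ways in which these two partners could add; calculation alone does not settle which way such partners take in an experiment.

On the left stand two molecules: the nitrile sulfide with its three-atom chain of C1, N7 and S6, and the aldehyde with its carbonyl pair of C5 and O4. On the right stands one neutral molecule, a five-membered ring holding two carbons, a nitrogen, a sulfur and an oxygen. Two bonds form: C1-C5 joins the nitrile carbon to the aldehyde carbon, and S6-O4 joins the sulfur to the carbonyl oxygen. C5-O4 drops to a single bond. C1-N7 is drawn triple on the left and double on the right. The formal charges on N7 and S6 are gone from the product drawing. C5 is a new stereocentre, drawn with a defined configuration.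

Throughout this class two molecules become one; energies, geometries and harmonic frequencies alike come from B3LYP-D3(BJ)/def2-SVP, gas phase; both reaction energies are taken between the separate, relaxed molecules of the two sides, the reactant side's energy being taken off the product side's; 298.15 K, every species an ideal gas at 1 atm. This step's reaction energy: -26.6 kcal/mol in electronic energy, -8.3 kcal/mol in free energy; the correction is +18.3 kcal/mol. The entropy term alone comes to +15.8 kcal/mol: the product is one molecule where two moved and turned freely, and that motion is now vibration; the remaining +2.5 kcal/mol of the correction comes from zero-point energy and thermal enthalpy. Whatever the class, over 22,021 computed steps in which two molecules become one, the largest with 28 non-hydrogen atoms, around a median of +18.1 kcal/mol, four in five of the corrections lie from +16.1 kcal/mol to +19.7 kcal/mol; where no class is known, add 18.1 kcal/mol to the electronic reaction energy and keep a margin of 2.0 kcal/mol. The margin is too narrow for some kinds of joining, though, whose correction is only about 15 kcal/mol. The 63 steps counted for this class have their median correction at +17.1 kcal/mol, and four in five of the corrections lie between +15.7 kcal/mol and +18.1 kcal/mol; this step lies over that range. To estimate the reaction energy in free energy of a further step of this class, add 17.1 kcal/mol to its electronic reaction energy and allow 1.4 kcal/mol, as far as that range reaches from the median; such a margin covers the correction alone and says nothing of how accurate either reaction energy is. On this step, by the count of molecules alone, -26.6 kcal/mol plus 18.1 kcal/mol gives -8.5 kcal/mol, 0.2 kcal/mol from the computed -8.3 kcal/mol: inside the count's margin of 2.0 kcal/mol. With the class known, -26.6 kcal/mol plus 17.1 kcal/mol comes to -9.5 kcal/mol, which leaves 1.2 kcal/mol to the computed -8.3 kcal/mol, inside the class's margin of 1.4 kcal/mol; on this step the rule by the count of molecules is the closer of the two; since the class's margin is the longer side of the class's range, a step beyond the end nearer the median can still lie inside that margin. This step's electronic reaction energy is better taken from ωB97M-V/def2-TZVP, which on the same geometries gives -37.9 kcal/mol.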